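Take a look at the step as drawn: `C/[CH:3]=[CH:4]/CO.Fc1c(F)c(F)c([C:9](=[O:5])[O:1][OH:8])c(F)c1F>>C[C@H:3]1[C@H:4](CO)[O:8]1.Fc1c(F)c(F)c([C:9]([OH:5])=[O:1])c(F)c1F`. The step drawn here, read from left to right, is an epoxidation of an alkene by a peracid (the Prilezhaev reaction).

What has to be made and what has to be broken? The bonds C3-O8, C4-O8 and H8-O5 form, and the bonds O8-H8 and O8-O1 break. That makes three new bonds and two lost ones, all in the same step. Three other bonds change their order: C3-C4 drops to a single bond, C9-O5 drops to a single bond, and O1-C9 rises to a double bond.

Who are the two molecules? On the left you have an alcohol with a four-carbon chain and a double bond in that chain. The double bond is C3-C4, drawn trans, and each of those two carbons carries one hydrogen. What else sits there? C3 bears a methyl group. C4 bears a hydroxymethyl group, so the alcohol oxygen stands one carbon away from C4.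

Its partner is the peracid. Start at the benzene ring: it carries five fluorines and, on its sixth carbon, the carbonyl carbon C9. C9 holds O5 by a double bond and O1 by a single bond. O1 is joined to O8, and O8 carries H8. Which oxygen goes over to the alkene? It is O8, the outer oxygen of the peroxide unit.

What comes out? Look at O8 on the product side: it is bound to C3 and to C4, and it has given up both H8 and O1. One product is an epoxide, a three-membered ring with one oxygen in it. The methyl group stays on C3 and the hydroxymethyl group stays on C4. The other product is a carboxylic acid. Watch the two oxygens on C9 trade roles: O1 is now the carbonyl oxygen, and O5 is now the hydroxyl oxygen, bearing the former H8. The benzene ring with its five fluorines stays as drawn on both sides.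

How far a bond has come means the share that it has made of its change in Wiberg bond order between the path's two ends; energies are electronic, at B3LYP-D3(BJ)/def2-SVP, in the gas phase, counted from the complex of the two partners. The step has a barrier of 13.0 kcal/mol and a reaction energy of -58.8 kcal/mol. The saddle point has C3-O8 at 2.25 Å (bond order 0.22), C4-O8 at 2.15 Å (bond order 0.24), H8-O5 at 1.85 Å (bond order 0.07), O8-H8 at 0.98 Å (bond order 0.78) and O8-O1 at 1.77 Å (bond order 0.56). At the saddle point the several forming and breaking bonds have come 19% of their way on the mean; its class, 120 steps computed alike, has a median of 28%, with eight of ten from 23% to 32%: this step lies under the lower end of that span. These steps split at their median reaction energy, -52.6 kcal/mol: the more downhill half has its saddle points at a median of 27%, the other half at 29%: in this class the bonds have come less far at the saddle points of the more downhill steps; this step is of the more downhill half. Three classes computed alike, in the order of their median reaction energies, each with that median and with the median of how far the bonds have come at its saddle points: this step's class, 120 steps: -52.6 kcal/mol, 28%; a transfer of two hydrogens from formic acid to an imine, drawn as one step, 37 steps: -17.3 kcal/mol, 50%; an ester pyrolysis (syn elimination of an acid from a carboxylic or carbonic ester), 54 steps: +9.6 kcal/mol, 53%. A next step of this step's class has 5 points to allow for around the class's median: eight of ten or more of its steps keep within that; less far the more downhill that next step is.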